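You start at the reacting atoms of this step, with the groups drawn on them: `C[C:5]#[N+:1][CH2-:4].N#CC[N:9]=[CH2:3]>>C[C:5]1=[N:1][CH2:4][N:9](CC#N)[CH2:3]1`. As drawn, from left to right, this step is a 1,3-dipolar cycloaddition of a nitrile ylide to an imine. What sits at those atoms? In the nitrile ylide, C5 carries a methyl group and is triply bonded to N1, which bears the formal positive charge; C4, joined to N1, is a methylene end with the formal negative charge. In the imine, C3 is a methylene end doubly bonded to N9, and N9 carries a cyanomethyl group. And the product side? You find one neutral molecule, a five-membered ring of C5, N1, C4, N9 and C3. Which bonds are new? C5-C3 forms, and C4-N9 forms. Which are gone? None is drawn as breaking. C3-N9 drops to a single bond. The triple bond of the ylide appears as a double bond in the ring.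

The geometries come from B3LYP-D3(BJ)/def2-SVP and stay the same at both levels; each reaction energy is taken between the separate, relaxed molecules of the two sides; the comparison is of electronic energies in the gas phase. The reaction energy of this step is -60.2 kcal/mol at B3LYP/def2-SVP, -66.3 kcal/mol at B3LYP-D3(BJ)/def2-SVP; that is a shift of -6.1 kcal/mol. In this class, with 45 steps counted, the median shift is -6.8 kcal/mol, with eight of ten between -8.8 kcal/mol and -5.6 kcal/mol; among those counted, this step lies inside that span. As to a further step of the class, the class's rule gives that step's reaction energy at B3LYP-D3(BJ)/def2-SVP as the one at B3LYP/def2-SVP less 6.8 kcal/mol, give or take 2.0 kcal/mol (how far that span reaches from its median); it is the shift's spread that the margin measures: how near either level comes to the true value is another matter. Applied to this step, the rule turns -60.2 kcal/mol into -67.0 kcal/mol (less 6.8 kcal/mol), where B3LYP-D3(BJ)/def2-SVP gives -66.3 kcal/mol, 0.7 kcal/mol away, inside the margin.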